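The acetyl member is drawn as `CC(=O)[C:1]1=[C:7](C)[CH2:6][O:8][C:3](=O)[CH2:4]1>>CC(=O)[C:1]([C:7](C)=[CH2:6])=[CH2:4].O=[C:3]=[O:8]`, and the fluoro member as `C[C:7]1=[C:1](F)[CH2:4][C:3](=O)[O:8][CH2:6]1>>C[C:7]([C:1](F)=[CH2:4])=[CH2:6].O=[C:3]=[O:8]`. Taken from left to right as drawn, the one reaction is a retro-hetero-Diels-Alder loss of carbon dioxide from a 3,6-dihydro-2-pyranone to a diene and so is the other.

One group is swapped between the two: the acetyl member carries an acetyl group on C1, and the fluoro member carries a fluorine there. The left-hand side of each reaction is a single molecule, a six-membered ring with one oxygen in the ring and an ester carbonyl. The right-hand side is two molecules: carbon dioxide and an open-chain diene. Two ring bonds are gone on the right-hand side of both members: C4-C3 breaks and C6-O8 breaks. In their place the drawing has new double bonds: C4-C1 rises to a double bond, and C7-C6 rises to a double bond. O8-C3 also rises to a double bond, which completes the carbon dioxide. C1-C7, the ring double bond of the left-hand side, drops to a single bond and links the two double bonds of the diene. The swapped group therefore stands on an atom whose bonds change. On the left-hand side, C1 is one end of the ring double bond, and it is bonded to C4, an end of the C4-C3 bond. On the right-hand side, the group is on C1 as an inner carbon of the diene, with its double bond to C4 and its single bond to C7.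

Gas phase and electronic energy are common to the four reaction energies; the same structures, those optimised at B3LYP-D3(BJ)/def2-SVP, are used at both levels; a difference of 1.0 kcal/mol or less is too close to call; above that, the lower reaction energy is the more negative or less positive one; a reaction energy is, for both members, the difference between the separate, relaxed molecules of the two sides, left-hand side subtracted from right-hand side. At B3LYP-D3(BJ)/def2-SVP, 5.9 kcal/mol is computed as the reaction energy of the acetyl member, 1.7 kcal/mol as that of the fluoro member; the difference comes to 4.2 kcal/mol, and the lower value belongs to the fluoro member. At ωB97M-V/def2-TZVP the acetyl member shows a reaction energy of 3.5 kcal/mol, the fluoro member one of 0.7 kcal/mol; the difference comes to 2.8 kcal/mol, and the lower value belongs to the fluoro member. Run the fluoro member's reaction forwards and the acetyl member's backwards, on paper: the energy of that exchange is the fluoro member's reaction energy less the acetyl member's. The step from B3LYP-D3(BJ)/def2-SVP to ωB97M-V/def2-TZVP changes the reaction energy of the acetyl member by -2.4 kcal/mol and that of the fluoro member by -1.0 kcal/mol: the difference goes from -4.2 kcal/mol to -2.8 kcal/mol, a change of 1.4 kcal/mol. For 387 pairs from 306 reactions of the class, the median sizes are 1.3 kcal/mol for the shift of a reaction energy and 0.4 kcal/mol for the change of a difference; in eight pairs out of ten the change stays at 1.2 kcal/mol or less; ranking is possible at B3LYP-D3(BJ)/def2-SVP for 285 pairs: at ωB97M-V/def2-TZVP the ranking comes out the same in 254, opposite in none, too close to call in 31; this pair was itself counted. On a further pair from this class, take the difference as it stands at B3LYP-D3(BJ)/def2-SVP and use that value at ωB97M-V/def2-TZVP: eight pairs out of ten stay within 1.2 kcal/mol; in 254 of the 285 ranked pairs the lower member stays the same; one reaction energy alone shifts by 1.3 kcal/mol in the median, at least double the 0.4 kcal/mol of a difference; the 1.2 kcal/mol reflects how the differences scatter, not how accurate either level is. Held against that rule, this pair's difference changes by 1.4 kcal/mol, outside the rule's 1.2 kcal/mol; and the fluoro member keeps the lower reaction energy from B3LYP-D3(BJ)/def2-SVP to ωB97M-V/def2-TZVP.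

How often such an estimate holds was counted on some computed cases of the class; for further cases it may hold less often.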